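I start with the drawing: `[CH:4]#[N+:5][NH-:2].FC(F)(F)/[N:7]=[CH:3]/c1ccccc1>>FC(F)(F)[N:7]1[CH:4]=[N:5][NH:2][C@@H:3]1c1ccccc1`. On the left stands a chain of three heavy atoms, C4, N5 and N2. C4 carries one hydrogen, and N2 carries one hydrogen. N5 bears the formal plus charge and N2 the formal minus charge. In the other molecule the trifluoromethyl group sits on N7 and the phenyl ring sits on C3, which also carries a hydrogen. N7 and C3 are joined by a double bond. On the right the trifluoromethyl group is still on N7 and the phenyl ring is still on C3. A five-membered ring now stands there, made of N7, C4, N5, N2 and C3.

So two bonds must form, C4-N7 and N2-C3. N7-C3 drops to a single bond. C4-N5 is drawn triple on the left and double on the right. The step drawn here, read from left to right, is a 1,3-dipolar cycloaddition of a nitrile imine to an imine.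

Now the structures behind the energies. The saddle point and the minima on both sides were optimised at B3LYP-D3(BJ)/def2-SVP in the gas phase. At the saddle point the reacting atoms form a ring of five atoms. Every other level I take up is a single point on those geometries.

Two questions are open. How high is the barrier to this step? And how far does that number differ from level to level?

Unless something else is named, an energy here is an electronic energy at B3LYP-D3(BJ)/def2-SVP in the gas phase, and a barrier is counted from the separated molecules. I begin where the geometries were made. The calculation has a 2.4 kcal/mol barrier in electronic energy above the separated molecules at B3LYP-D3(BJ)/def2-SVP in the gas phase. For the whole step I note a reaction energy in electronic energy between the separate, relaxed molecules of the two sides at B3LYP-D3(BJ)/def2-SVP in the gas phase that comes to -53.9 kcal/mol.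

Now I change the basis set and keep everything else. Here I find a 1.6 kcal/mol barrier in electronic energy above the separated molecules at B3LYP-D3(BJ)/6-31G(d)//B3LYP-D3(BJ)/def2-SVP in the gas phase, and beside it stands a 9.1 kcal/mol barrier in electronic energy above the complex of the two partners at B3LYP-D3(BJ)/6-31G(d)//B3LYP-D3(BJ)/def2-SVP in the gas phase. Keep basis-set superposition in mind: with a double-zeta basis, partners that sit close use each other's basis functions, so the complex and the saddle point both come out a few kcal/mol too low relative to the separated molecules. For the whole step I note a reaction energy in electronic energy between the separate, relaxed molecules of the two sides at B3LYP-D3(BJ)/6-31G(d)//B3LYP-D3(BJ)/def2-SVP in the gas phase that comes to -53.9 kcal/mol. Going from B3LYP-D3(BJ)/def2-SVP to B3LYP-D3(BJ)/6-31G(d)//B3LYP-D3(BJ)/def2-SVP, in electronic energy in the gas phase, moves the barrier, counted from the separated molecules, by 0.8 kcal/mol, which counts as about the same.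

I stay on that basis set and take the next level. I now have a 9.4 kcal/mol barrier in electronic energy above the separated molecules at B3LYP/6-31G(d)//B3LYP-D3(BJ)/def2-SVP in the gas phase. The whole step carries a reaction energy in electronic energy between the separate, relaxed molecules of the two sides at B3LYP/6-31G(d)//B3LYP-D3(BJ)/def2-SVP in the gas phase that comes to -46.1 kcal/mol. Going from B3LYP-D3(BJ)/def2-SVP to B3LYP/6-31G(d)//B3LYP-D3(BJ)/def2-SVP, in electronic energy in the gas phase, raises the barrier, counted from the separated molecules, by 7.0 kcal/mol.

Another level uses that basis set too, and its entry for the saddle point is a 2.5 kcal/mol barrier in electronic energy above the separated molecules at M06-2X/6-31G(d)//B3LYP-D3(BJ)/def2-SVP in the gas phase. Its entry for the whole step is a reaction energy in electronic energy between the separate, relaxed molecules of the two sides at M06-2X/6-31G(d)//B3LYP-D3(BJ)/def2-SVP in the gas phase that comes to -62.3 kcal/mol. Going from B3LYP-D3(BJ)/def2-SVP to M06-2X/6-31G(d)//B3LYP-D3(BJ)/def2-SVP, in electronic energy in the gas phase, moves the barrier, counted from the separated molecules, by 0.1 kcal/mol, which counts as about the same.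

One level is left. There I arrive at a 6.3 kcal/mol barrier in electronic energy above the separated molecules at M06-2X/def2-TZVP//B3LYP-D3(BJ)/def2-SVP in the gas phase. The whole step comes with a reaction energy in electronic energy between the separate, relaxed molecules of the two sides at M06-2X/def2-TZVP//B3LYP-D3(BJ)/def2-SVP in the gas phase that comes to -55.8 kcal/mol. Going from B3LYP-D3(BJ)/def2-SVP to M06-2X/def2-TZVP//B3LYP-D3(BJ)/def2-SVP, in electronic energy in the gas phase, raises the barrier, counted from the separated molecules, by 3.9 kcal/mol.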